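Start with what is drawn. The reactant `C1C[CH2:5][N:7]=[CH:9][O:1]1` is a six-membered ring that holds the oxygen O1, the carbon C9 and the nitrogen N7 in a row, with C9 doubly bonded to N7. On the other side of N7 sits C5, a saturated ring carbon that carries the hydrogen H5. Two further methylene groups join C5 back to O1. The product `C(C[CH:5]=[N+:7]=[CH-:9])[OH:1]` is an open chain: a hydroxyl group at one end, and at the other a three-atom unit of C5, N7 and C9 with a formal positive charge on N7 and a formal negative charge on C9.

To get from one to the other, three bonds must change as drawn. C5-H5 breaks. O1-H5 forms. O1-C9 breaks, and with it the ring opens. The reacting atoms O1, H5, C5, N7 and C9 make up a ring of five atoms at the transition state.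

What would one expect from the structures alone? The forecaster reasoned that H5 leaves a carbon with nothing to help it but the neighbouring nitrogen. It thought that O1 should be a reluctant acceptor for that hydrogen. It also judged that the charged open-chain product should be costly to make, so the transition state was expected to lie late and the barrier was expected to be that of a difficult step. On timing, the forecaster argued that opening O1-C9 at the outset would leave charges on O1 and C9 with nothing to steady them, but it was mistaken about C9, where the lone pair of N7 would steady a positive charge as a nitrilium ion. It expected instead that C5-H5 would loosen ahead of the making of O1-H5, and that the oxygen would be expelled from C9 only afterwards. To the forecaster the path should therefore run in two stages through one transition state.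

Now along the path, with the conventions stated once: the level is B3LYP-D3(BJ)/def2-SVP in the gas phase and the energies are given in electronic energy, unless something else is named; a barrier is counted from the minimum at the reactant end of the path, and the bond orders are of Wiberg's kind, in the IAO basis. Near the reactant end, the thing to look at is how close H5 stands to O1 while it is still held by C5: at 2% of the stretch of the path in which the bonds change the electronic energy at B3LYP-D3(BJ)/def2-SVP in the gas phase is 30.4 kcal/mol above the minimum at the reactant end of the path, with O1-H5 at 1.81 Å (bond order 0.05), O1-C9 at 1.42 Å (1.00), C5-H5 at 1.14 Å (0.88).

Where is the top? For the climb the calculation gives a barrier of 85.5 kcal/mol in electronic energy above the minimum at the reactant end of the path at B3LYP-D3(BJ)/def2-SVP in the gas phase, and beside it a barrier of 86.3 kcal/mol in electronic energy above the minimum at the reactant end of the path at ωB97M-V/def2-TZVP//B3LYP-D3(BJ)/def2-SVP in the gas phase. On the height, the blind forecast of 65.0 kcal/mol for the barrier in electronic energy above the minimum at the reactant end of the path at B3LYP-D3(BJ)/def2-SVP in the gas phase came out 20.5 kcal/mol too low. As for its place, the transition state comes at 30% of the stretch of the path in which the bonds change. On the character of that point, the blind forecast that the transition state would be late does not hold: judged by how far the bond changes have come, the transition state is central.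

Past the top, the hydrogen is worth checking again, and then the ring bond to oxygen: at 75% of the stretch of the path in which the bonds change the electronic energy at B3LYP-D3(BJ)/def2-SVP in the gas phase is 78.5 kcal/mol above the minimum at the reactant end of the path, with O1-H5 at 0.97 Å (bond order 0.84), O1-C9 at 1.87 Å (0.38), C5-H5 at 2.57 Å (0.02).

What about the sequence of the three bonds? The calculation finds that along the path O1-H5 changes before O1-C9, and likewise along the path C5-H5 changes before O1-C9. On the two bonds to the hydrogen, the blind forecast that C5-H5 would change before O1-H5 along the path does not hold: along the path C5-H5 and O1-H5 change together. On the overall form of the path, the forecast that the path would run in two stages does not hold: the path runs in one stage.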